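How high is the barrier when this nitrone meets this alkyne, and where on the path does the transition state lie?

Good question. Let us take it slowly and begin with the drawing: `COc1cccc(/[CH:2]=[N+:6](/C)[O-:4])c1.FC[C:9]#[CH:1]>>COc1cccc([C@@H:2]2[N:6](C)[O:4][CH:1]=[C:9]2CF)c1`. In the left-hand partner, C2 carries one hydrogen and a benzene ring with a methoxy group in the meta position, and C2 is double-bonded to N6. N6 carries a methyl group and O4, and the formal charges sit on this pair: plus on N6, minus on O4. In the right-hand partner, C1 is the alkyne carbon that bears a hydrogen, and C9 is the alkyne carbon joined to the fluoromethyl group.

As drawn, from left to right, this step is a 1,3-dipolar cycloaddition of a nitrone to an alkyne.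

Now read the changes off the two sides. Two bonds form, C2-C9 and O4-C1, and in the drawn product the atoms C2, N6, O4, C1 and C9 make up a ring of five atoms. C2-N6 drops to a single bond. C9-C1, drawn triple on the left, is drawn double on the right. The formal charges on N6 and O4 are gone from the drawing of the product. In that ring, C2 keeps its benzene ring, C9 keeps the fluoromethyl group and C1 keeps its hydrogen.

We need two conventions for what comes next. Energies are given in electronic energy at B3LYP-D3(BJ)/def2-SVP in the gas phase and a barrier is counted from the complex of the two partners, unless something else is named. Also, bond orders are Wiberg bond orders in the IAO basis. Along the path the bonds change in one stage.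

On the path, keep your eye on two pairs of atoms, C2 with C9 and O4 with C1. The point at 24% of the stretch of the path in which the bonds change has an electronic energy at B3LYP-D3(BJ)/def2-SVP in the gas phase of 13.6 kcal/mol above the complex of the two partners, with 2.43 Å for C2-C9 (bond order 0.14), 2.19 Å for O4-C1 (0.20).

Where does the transition state lie? The transition state comes at 42% of the stretch of the path in which the bonds change.

How far have the bond changes come at the transition state? Judged by how far the bond changes have come at the transition state, 33% on average (under 40% early, over 60% late), the transition state is early; the per cent of the stretch says where it lies on the way, which is another measure.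

And how high is it? Here the calculation gives a barrier of 16.7 kcal/mol at B3LYP-D3(BJ)/def2-SVP in the gas phase, in electronic energy, above the complex of the two partners. Beside it stands a barrier of 19.1 kcal/mol at ωB97M-V/def2-TZVP//B3LYP-D3(BJ)/def2-SVP in the gas phase, in electronic energy, above the complex of the two partners.

Now return to C2-C9 and O4-C1, on the product side of the transition state. The point at 50% of the stretch of the path in which the bonds change has an electronic energy at B3LYP-D3(BJ)/def2-SVP in the gas phase of 15.6 kcal/mol above the complex of the two partners, with 2.12 Å for C2-C9 (bond order 0.42), 1.91 Å for O4-C1 (0.50).

At 50% of that stretch the path is not yet at its end: the energy there lies 53.8 kcal/mol above the minimum at the product end of the path. For the whole step, the calculation finds a reaction energy of -38.2 kcal/mol at B3LYP-D3(BJ)/def2-SVP in the gas phase, in electronic energy, between the minima at the two ends of the path.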